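The reactant `N#Cc1cccc([C:9](/[CH:7]=[CH:2]\[CH:1]=[CH2:8])=[CH2:4])c1` is an open chain of six carbon atoms that carries three double bonds as drawn. The chain runs from the methylene end C8 through C1, C2 and C7 to C9, and from C9 to the second methylene end C4. C9 is the only chain atom with a substituent other than hydrogen: it bears a benzene ring, and that ring has a cyano group in the meta position relative to the chain. Both chain ends are plain methylene carbons. The double bond in the middle of the chain is drawn with the geometry that puts its two chain neighbours on the same side. The product `N#Cc1cccc([C:9]2=[CH:7][CH:2]=[CH:1][CH2:8][CH2:4]2)c1` is a six-membered ring with two double bonds, and the aryl group still stands on C9.

The drawn structures fix the bookkeeping. C8-C4 forms and closes the ring. C8-C1 drops to a single bond. C1-C2 rises to a double bond. C2-C7 drops to a single bond. C7-C9 rises to a double bond. C9-C4 drops to a single bond.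

The forecaster reasoned that this is a thermal ring closure of a conjugated triene. It reasoned that two unsubstituted ends would put no penalty on the new bond. The forecaster judged that the aryl group would perturb the chain only mildly, and that the remote cyano group would exert no strong push or pull on the ends. A barrier close to that of a simple triene was therefore expected, and the forecaster thought that a loss of aryl conjugation at C9 should raise it slightly, but it was mistaken to assume such a loss: the aryl group is still conjugated with a double bond at C9 in the product. The forecaster pictured the two ends closing while the double bonds reorganise in one event, so it expected no intermediate and a path in one stage. The transition state was expected to be central.

Following the path needs two conventions. For the energies, energies are given in electronic energy at B3LYP-D3(BJ)/def2-SVP in the gas phase, unless something else is named, and a barrier is counted from the minimum at the reactant end of the path. For the electronic descriptors, the charges are IAO charges and the bond orders are of Wiberg's kind, in the IAO basis.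

The place to look on the way to the top is the gap between the two methylene ends: at 26% of the stretch of the path in which the bonds change the electronic energy at B3LYP-D3(BJ)/def2-SVP in the gas phase is 13.5 kcal/mol above the minimum at the reactant end of the path, with C8-C4 at 2.51 Å (bond order 0.17). The next question is where the top of the path stands, and the calculation finds that the transition state lies at 47% of the stretch of the path in which the bonds change. On its position, the blind forecast that the transition state would be central holds: judged by how far the bond changes have come, the transition state is central.

The height of that top comes out as a 17.7 kcal/mol barrier in electronic energy above the minimum at the reactant end of the path at B3LYP-D3(BJ)/def2-SVP in the gas phase. A single-point energy on the same geometries yields a 21.7 kcal/mol barrier in electronic energy above the minimum at the reactant end of the path at ωB97M-V/def2-TZVP//B3LYP-D3(BJ)/def2-SVP in the gas phase. As for the height, the blind forecast of 29.0 kcal/mol for the barrier in electronic energy above the minimum at the reactant end of the path at B3LYP-D3(BJ)/def2-SVP in the gas phase lies 11.3 kcal/mol over the calculated value.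

How far along is the new bond when its change is at the midpoint? Computed bond orders show that C8-C4 reaches half of its change at 53% of the stretch of the path in which the bonds change. Beyond the top, the same pair of atoms is the thing to watch near the product end: at 96% of the stretch of the path in which the bonds change the electronic energy at B3LYP-D3(BJ)/def2-SVP in the gas phase is 8.1 kcal/mol below the minimum at the reactant end of the path, with C8-C4 at 1.69 Å (bond order 0.95). The blind forecast that the path would run in one stage holds: the path has a single stage.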